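Start from the reaction as drawn, `CC[C:6](C)=[C:7]=O.CC(C)C=[C:2]=[O:9]>>CC[C@@:6]1(C)[C:7](=O)[O:9]/[C:2]1=C\C(C)C`, and look at what sits on and next to the reacting atoms. As drawn, from left to right, this step is a [2+2] cycloaddition of two ketenes to a 4-alkylidene beta-lactone (the diketene type). What does the left-hand ketene carry? Its outer carbon, C6, bears an ethyl group and a methyl group and has no hydrogen. C6 is doubly bonded to C7, and C7 is doubly bonded to an unlabelled oxygen. And the right-hand ketene? Its reacting atoms are C2 and O9, the two ends of its carbon-oxygen double bond. On its other side, C2 is doubly bonded to a carbon that bears one hydrogen and an isopropyl group. Which bonds change, then? Two bonds form, each joining one molecule to the other. C6-C2 forms, linking the outer carbon of the left-hand ketene to the carbonyl carbon of the right-hand one. C7-O9 forms, linking the carbonyl carbon of the left-hand ketene to the oxygen of the right-hand one. In the same step, C6-C7 drops to a single bond, and C2-O9 drops to a single bond. What is new in the product? It has a four-membered ring of C6, C7, O9 and C2, with O9 as the ring oxygen. C7 bears the unlabelled oxygen as a carbonyl group, and C2 bears an exocyclic double bond to the carbon with the isopropyl group. C6 is now a stereocentre, with its ethyl and methyl groups on the ring.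
Counted from the separated molecules: electronic energies, gas phase, geometries from B3LYP-D3(BJ)/def2-SVP throughout. The barrier of this step: 15.1 kcal/mol at B3LYP-D3(BJ)/def2-SVP; 17.7 kcal/mol at B3LYP-D3(BJ)/def2-TZVP; the move, +2.6 kcal/mol. In its class, 266 steps computed alike, the same change comes to +2.5 kcal/mol in the median and to between +1.2 kcal/mol and +3.4 kcal/mol in eight of ten: this step lies inside that span. What to allow for on a next step of this class computed alike: 1.3 kcal/mol around the barrier at B3LYP-D3(BJ)/def2-SVP with the class's median added, as in eight of ten or more of these steps. Held against this step: the sum, 17.6 kcal/mol, lies 0.1 kcal/mol from the barrier at B3LYP-D3(BJ)/def2-TZVP, 17.7 kcal/mol: inside the allowance.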